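Let us put the step on the board and look at it for a while: `O=[C:4]=[C:1](Cl)Cl.CC(C)(C)[C:9]#[C:8]C>>CC(C)(C)[C:9]1=[C:8](C)[C:4](=O)[C:1]1(Cl)Cl`.

We have two bonds to make, C1-C9 and C4-C8. C1 is the carbon that carries both chlorines, and C4 is the carbonyl carbon bonded to it. C9 is the alkyne carbon with the tert-butyl group on it, and C8 is the alkyne carbon with the methyl group. As drawn, no bond has to break outright, yet C1-C4 drops to a single bond, and the triple bond C8-C9 ends as the double bond of the product. The atoms C1, C4, C8 and C9 make up a four-membered ring in that product, with the oxygen on C4 and the two chlorines on C1. The step drawn here, read from left to right, is a [2+2] cycloaddition of a ketene with an alkyne to a cyclobutenone.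

The saddle point of this step and the minima on both sides of it were optimised at B3LYP-D3(BJ)/def2-SVP. Every other level we bring in is a single point on those same geometries.

That leaves us with some open questions. How high is the barrier to closing this ring? What happens to that number when we keep the structures and turn to PBE0-D3(BJ)/def2-SVP? And what happens at ωB97M-V/def2-TZVP?

We fix our convention on the board: the level is B3LYP-D3(BJ)/def2-SVP in the gas phase, the energies are given in electronic energy and a barrier is counted from the complex of the two partners, unless something else is named. We take the shifts on their own, in the order of our questions. From B3LYP-D3(BJ)/def2-SVP to PBE0-D3(BJ)/def2-SVP//B3LYP-D3(BJ)/def2-SVP the barrier, counted from the complex of the two partners, falls by 4.1 kcal/mol; both barriers are in electronic energy in the gas phase. Now for the other single point: from B3LYP-D3(BJ)/def2-SVP to ωB97M-V/def2-TZVP//B3LYP-D3(BJ)/def2-SVP the barrier, counted from the complex of the two partners, rises by 3.0 kcal/mol; both barriers are in electronic energy in the gas phase.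

With the shifts written up, the barriers themselves can go beside them: one set of structures, the saddle point and the minima on both sides as optimised at B3LYP-D3(BJ)/def2-SVP, gives a barrier in electronic energy above the complex of the two partners in the gas phase of 12.8 kcal/mol at B3LYP-D3(BJ)/def2-SVP, 8.7 kcal/mol at PBE0-D3(BJ)/def2-SVP and 15.8 kcal/mol at ωB97M-V/def2-TZVP.

Now the two ends of the path. How does the reaction energy come out at each of these levels? We start the column with a reaction energy that comes to -52.7 kcal/mol between the minima at the two ends of the path, in electronic energy at B3LYP-D3(BJ)/def2-SVP in the gas phase. Next on the board goes a reaction energy that comes to -62.2 kcal/mol between the minima at the two ends of the path, in electronic energy at PBE0-D3(BJ)/def2-SVP//B3LYP-D3(BJ)/def2-SVP in the gas phase. The column closes with a reaction energy that comes to -52.5 kcal/mol between the minima at the two ends of the path, in electronic energy at ωB97M-V/def2-TZVP//B3LYP-D3(BJ)/def2-SVP in the gas phase.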